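Which bonds change when this open chain closes, and what barrier does the step have? Start with the groups on the reacting atoms, as drawn in `CC(C)C[C:3](=[CH2:8])[N-:7][N+:6]#[C:4]C>>CC(C)C[C:3]1=[N:7][N:6]=[C:4](C)[CH2:8]1`. As drawn, from left to right, this step is a 1,5-electrocyclisation of an N-vinyl nitrile imine.

Take the reactant from its branched end. C3 carries an isobutyl group, and it is joined by a double bond to C8, a terminal methylene carbon with two hydrogens. The third bond at C3 goes to N7, which bears the formal negative charge. N7 is singly bonded to N6, which bears the formal positive charge, and N6 is triply bonded to C4. C4 carries a methyl group. The reacting atoms therefore run in a row: C8, C3, N7, N6, C4. A methylene carbon stands at one end of that row and a methyl-bearing carbon at the other, and the two charged nitrogens stand side by side in the middle. The molecule as a whole is neutral.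

Now the changes. The two ends of the row join: C4-C8 forms, and it is the one new bond between atoms that were apart in the reactant. C3-C8 drops to a single bond. N7-C3 rises to a double bond. C4-N6 goes from triple to double as drawn. N7-N6 is drawn single on both sides of the arrow. The product is a neutral five-membered ring in which C8 is a methylene carbon between C3 and C4, with the isobutyl group still on C3 and the methyl group still on C4.

Barriers from the reactant at its lowest located minimum, in electronic energy, in the gas phase, on geometries optimised at B3LYP-D3(BJ)/def2-SVP. The barrier of this step: 18.4 kcal/mol at M06-2X/def2-TZVP; 14.5 kcal/mol at ωB97M-V/def2-TZVP; the move, -3.9 kcal/mol. Among the 100 steps of its class computed alike the median move is -4.1 kcal/mol; between -5.1 kcal/mol and -3.7 kcal/mol lie eight of ten: this step lies inside that span. What to allow for on a next step of this class computed alike: 1.0 kcal/mol around the barrier at M06-2X/def2-TZVP with the class's median added, as in eight of ten or more of these steps. On this step itself 18.4 kcal/mol with the median added gives 14.3 kcal/mol, 0.2 kcal/mol from the 14.5 kcal/mol at ωB97M-V/def2-TZVP: within that allowance; with nothing added the two barriers lie 3.9 kcal/mol apart; this step is itself among the 100 steps counted.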